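In `c1ccc([C:6]([CH:10]=[C:7]=[O:9])=[O:2])cc1.CC(C)[CH:1]=[O:4]>>CC(C)[C@@H:1]1[O:2][C:6](c2ccccc2)=[CH:10][C:7](=[O:9])[O:4]1` the two bonds to be made are O2-C1 and C7-O4; no bond breaks outright, and C1-O4, O2-C6, C6-C10 and C10-C7 stay in place with a new order. The step drawn here, read from left to right, is a [4+2] cycloaddition of an alpha-oxoketene with a carbonyl compound to a 1,3-dioxin-4-one.

The ketene partner is `c1ccc([C:6]([CH:10]=[C:7]=[O:9])=[O:2])cc1`. Its chain runs from O9 through C7 and C10 to C6 and O2. C7 is the ketene carbon, drawn with double bonds to O9 and to C10. C10 carries one hydrogen and is joined by a single bond to C6. C6 is a ketone carbon, double-bonded to O2, and it bears the phenyl group. The carbonyl partner is `CC(C)[CH:1]=[O:4]`, isobutyraldehyde, whose C1 carries one hydrogen and an isopropyl group and is double-bonded to O4.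

The reacting atoms are four of the ketene partner, O2, C6, C10 and C7, and two of the aldehyde, C1 and O4. O2 takes up C1 as its new neighbour, and O4 takes up C7. C1-O4 drops to a single bond, and so does O2-C6. C10-C7 drops to a single bond, while C6-C10 rises to a double bond. O9-C7 is drawn double on both sides of the arrow. What is new in the product is a six-membered ring of C1, O2, C6, C10, C7 and O4: C1 now bears two ring oxygens, its hydrogen and the isopropyl group, and is a stereocentre as drawn; C6 holds the phenyl group on the ring double bond; C7 is the carbonyl carbon of a cyclic ester.

Gas phase, electronic energies, barriers from the complex of the two partners; the geometries come from B3LYP-D3(BJ)/def2-SVP. From the separated molecules this step's barrier at M06-2X/def2-TZVP reads 3.7 kcal/mol; they first bind to a complex 4.7 kcal/mol below them, and from that complex the barriers here are counted. This step's barrier reads 8.4 kcal/mol at M06-2X/def2-TZVP and 7.6 kcal/mol at ωB97M-V/def2-TZVP, a move by -0.8 kcal/mol. That move has a median of -1.1 kcal/mol in its class (248 steps computed alike) and runs from -1.5 kcal/mol to -0.7 kcal/mol in eight of ten: this step lies inside that span. In eight of ten or more of these steps the class's median, added to the barrier at M06-2X/def2-TZVP, gave the barrier at ωB97M-V/def2-TZVP to within 0.4 kcal/mol: on a next step of the class computed alike allow for that much. For this step too the sum came within the allowance: 7.3 kcal/mol, 0.3 kcal/mol from its barrier at ωB97M-V/def2-TZVP; without the median added the miss is 0.8 kcal/mol; this step is itself among the 248 steps counted.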